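A: The bonds to be made and broken in `CC(=O)O[C:6]1=[CH:2][CH2:7][S:3](=O)(=O)[C@H:9]1C>>CC(=O)O/[C:6]([CH:2]=[CH2:7])=[CH:9]/C.O=[S:3]=O` are these. C7-S3 and C9-S3 break. C7-C2 rises to a double bond, C6-C9 rises to a double bond, and C2-C6 drops to a single bond.

B: Walk me through the reactant, `CC(=O)OC1=CCS(=O)(=O)[C@H]1C`, atom by atom.

A: It holds a five-membered ring. That ring runs through C6, C2, C7, S3 and C9. S3 carries two oxygens, C6 carries the acetoxy group, C9 carries a methyl group and one hydrogen, and C7 is a methylene carbon. The one ring double bond joins C6 and C2.

B: Which atoms hold the sulfur in the ring?

A: C7 and C9 are the two carbons bonded to S3. C7 is also bonded to C2, C9 to C6, and C2 to C6, so the atoms C7, C2, C6 and C9 form an unbroken chain once S3 has gone.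

B: And what comes out?

A: Two molecules: the diene `[CH2:7]=[CH:2]/[C:6](=[CH:9]\C)OC(C)=O` and sulfur dioxide `O=[S:3]=O`. The acetoxy group stays on C6 and the methyl group stays on C9. C7 is now a terminal methylene carbon, and S3 leaves with both its oxygens. As drawn, from left to right, this step is a cheletropic loss of sulfur dioxide from a 3-sulfolene to a diene.

B: Then C7-S3 and C9-S3 are the two bonds to watch. Where on the path does the transition state lie? How high is it? Do the two carbon-sulfur bonds break together or one after the other?

A: Take them in turn, walking from the reactant end. Unless something else is named, an energy here is an electronic energy at B3LYP-D3(BJ)/def2-SVP in the gas phase, and a barrier is counted from the minimum at the reactant end of the path. The bond orders are of Wiberg's kind, in the IAO basis. The two carbon-sulfur bonds of the ring are the place to look: at 3% of the stretch of the path in which the bonds change the electronic energy at B3LYP-D3(BJ)/def2-SVP in the gas phase is 6.8 kcal/mol above the minimum at the reactant end of the path, with C7-S3 at 1.92 Å (bond order 0.68), C9-S3 at 1.89 Å (0.68).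

B: Now the top of the climb. Where does it stand?

A: The transition state comes at 50% of the stretch of the path in which the bonds change. Judged by how far the bond changes have come, the transition state is central. In the calculation the climb to that point is a 22.2 kcal/mol barrier in electronic energy above the minimum at the reactant end of the path at B3LYP-D3(BJ)/def2-SVP in the gas phase, and beside it stands a 37.3 kcal/mol barrier in electronic energy above the minimum at the reactant end of the path at ωB97M-V/def2-TZVP//B3LYP-D3(BJ)/def2-SVP in the gas phase.

B: Back to the two carbon-sulfur bonds. Together, or one after the other?

A: Along the path the bonds change in one stage. For the two bonds themselves, C7-S3 reaches half of its change at 39% of the stretch of the path in which the bonds change, and C9-S3 reaches half of its change at 51% of that stretch. At the transition state, C9-S3 is less advanced than C7-S3.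

B: Beyond the transition state, what remains of those two bonds to S3?

A: Read the same two carbon-sulfur bonds once more: at 97% of the stretch of the path in which the bonds change the electronic energy at B3LYP-D3(BJ)/def2-SVP in the gas phase is 12.5 kcal/mol above the minimum at the reactant end of the path, with C7-S3 at 2.96 Å (bond order 0.04), C9-S3 at 2.71 Å (0.09). The point at 97% of that stretch is not the path's end: its energy stands 10.3 kcal/mol above the minimum at the product end of the path. The calculation gives a 2.2 kcal/mol reaction energy in electronic energy between the minima at the two ends of the path at B3LYP-D3(BJ)/def2-SVP in the gas phase. B3LYP-D3(BJ)/def2-SVP puts this step's reaction energy too low: on the same geometries ωB97M-V/def2-TZVP gives +16.7 kcal/mol.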